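Describe how the bonds change along the step `C[CH2:8][OH:4].C[C@H](c1cccc(C#N)c1)[CH:2]=[O:9]>>C[CH:8]=[O:4].C[C@H](c1cccc(C#N)c1)[CH2:2][OH:9]`, and give the height of its barrier.

Two bonds have to be made, H8-C2 and H4-O9, and two have to be broken, H8-C8 and O4-H4. On the left, `C[CH2:8][OH:4]` carries H4 on its oxygen O4 and H8 on its carbon C8, and C8 also bears a methyl group. In `C[C@@H]([CH:2]=[O:9])c1cccc(C#N)c1`, C2 and O9 form the carbonyl group; C2 carries one hydrogen and is joined to a carbon that bears a methyl group and a benzene ring with a cyano group in the meta position. So H8 has to pass from C8 to C2, the carbon of the carbonyl group, and H4 has to pass from O4 to O9, its oxygen. C8-O4 rises to a double bond and C2-O9 drops to a single bond. On the right stand `C[CH:8]=[O:4]` and `C[C@@H]([CH2:2][OH:9])c1cccc(C#N)c1`. In the alcohol on the right, O9 and H4 make a hydroxyl group on C2, and C2 carries the former H8 beside the hydrogen it had. The cyano group and the ring stand unchanged on both sides of the arrow.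

The step drawn here, read from left to right, is an uncatalysed transfer of two hydrogens from an alcohol to a carbonyl group.

Two conventions are needed to follow this along the path. Unless something else is named, barriers are counted from the complex of the two partners and given in electronic energy, in the gas phase, at B3LYP-D3(BJ)/def2-SVP. The bond orders are of Wiberg's kind, in the IAO basis.

The atoms to watch are H8, the hydrogen leaving C8 for C2, and H4, the hydrogen leaving O4 for O9. Once 6% of the stretch of the path in which the bonds change lies behind, the electronic energy at B3LYP-D3(BJ)/def2-SVP in the gas phase has come to 10.9 kcal/mol above the complex of the two partners; H8-C2 measures 1.85 Å (bond order 0.07), H4-O9 measures 1.67 Å (0.09), H8-C8 measures 1.11 Å (0.87), O4-H4 measures 0.98 Å (0.78).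

Where on the way does the transition state lie? The transition state lies at 52% of the stretch of the path in which the bonds change. The calculation finds a 27.5 kcal/mol barrier above the complex of the two partners, in electronic energy at B3LYP-D3(BJ)/def2-SVP in the gas phase. Beside it stands a 33.1 kcal/mol barrier above the complex of the two partners, in electronic energy at ωB97M-V/def2-TZVP//B3LYP-D3(BJ)/def2-SVP in the gas phase.

How far have the four bonds changed at that saddle point? At the transition state the four forming and breaking bonds stand, on average, at 49% of their change in bond order; under 40% counts as early and over 60% as late, so it is central; the per cent of the stretch measures something else, the place on the way.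

Do the two bonds that break, H8-C8 and O4-H4, change together or one after the other? Along the path H8-C8 and O4-H4 change together. The path runs in one stage.

At which place on the path has each of these two bonds made half of its change? H8-C8 has made half of its change by 51% of the stretch of the path in which the bonds change, and O4-H4 has made half of its change by 53% of that stretch.

What of the two bonds at H8 at the transition state? H8-C8 and H8-C2 are about equally far along at the transition state.

And the two bonds at H4? At the transition state, H4-O9 and O4-H4 are about equally far along.

Beyond the transition state the atoms to read are again H8 and H4. Once 94% of the stretch of the path in which the bonds change lies behind, the electronic energy at B3LYP-D3(BJ)/def2-SVP in the gas phase has come to 8.9 kcal/mol above the complex of the two partners; H8-C2 measures 1.11 Å (bond order 0.88), H4-O9 measures 0.98 Å (0.75), H8-C8 measures 1.84 Å (0.06), O4-H4 measures 1.58 Å (0.12). The point at 94% of that stretch is not the path's end: its energy stands 13.7 kcal/mol above the minimum at the product end of the path. The step has a reaction energy of -4.8 kcal/mol between the minima at the two ends of the path, in electronic energy at B3LYP-D3(BJ)/def2-SVP in the gas phase.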